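`Cl[C:2]1=[CH:1][CH:3]=[CH:5]C1.N#C[CH:4]=[CH2:7]`

Both reactions start from the same five-membered ring, `Cl[C:2]1=[CH:1][CH:3]=[CH:5]C1`, which holds chlorine on C2 and a hydrogen on C5, the two ends of its diene. The partner is an alkene with a methylene end, C7, and a substituted carbon, C4: `C=CC#N` in the cyano member and `C=CC=O` in the formyl member. The cyano member runs as `Cl[C:2]1=[CH:1][CH:3]=[CH:5]C1.N#C[CH:4]=[CH2:7]>>N#C[C@@H:4]1[C@@:2]2(Cl)C[C@H:5]([CH:3]=[CH:1]2)[CH2:7]1`. Two bonds form, C2-C4 and C5-C7. In the same step C1-C3 rises to a double bond, while C2-C1, C3-C5 and C4-C7 each drop to a single bond. The group that varies stands directly on C4, an atom that gains a bond, and that new bond runs to C2, the carbon bearing chlorine. C5-C7 joins two atoms that carry neither group.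

Three questions are open. How high is the barrier with each group? Does the exchange touch C2-C4, the bond at the group's own carbon, or does it reach C5-C7 as well? And how evenly do the two new bonds form?

What follows is electronic energy at ωB97M-V/def2-TZVP on geometries from B3LYP-D3(BJ)/def2-SVP in the gas phase wherever nothing else is named, with each barrier counted from the separated molecules. The calculation finds that going from the formyl member to the cyano member raises the barrier in electronic energy above the separated molecules at ωB97M-V/def2-TZVP//B3LYP-D3(BJ)/def2-SVP in the gas phase by 2.0 kcal/mol, from 12.2 kcal/mol to 14.2 kcal/mol. For the same two members it also offers a second comparison, in which the barrier in electronic energy above the separated molecules at B3LYP-D3(BJ)/def2-SVP in the gas phase for the formyl member, 5.6 kcal/mol, is lower than that for the cyano member, 8.7 kcal/mol.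

Now the transition states, taken bond by bond, beginning at the carbon that carries the change. At C2-C4, C2-C4 at the transition state of the formyl member, 2.58 Å, is longer than that bond at the transition state of the cyano member, 2.39 Å. Turning to C5-C7, the bond at the methylene end, C5-C7 at the transition state of the formyl member, 2.02 Å, is shorter than that bond at the transition state of the cyano member, 2.09 Å. Each member also has its own pair of distances: C5-C7 at the transition state of the formyl member, 2.02 Å, is shorter than C2-C4, 2.58 Å, and C5-C7 at the transition state of the cyano member, 2.09 Å, is shorter than C2-C4, 2.39 Å.

How far have the new bonds come in terms of bonding? The bond orders are of Wiberg's kind, in the IAO basis, at B3LYP-D3(BJ)/def2-SVP. For the formyl member, C5-C7 is further along than C2-C4 at the transition state of the formyl member. Across the pair, the mean share of their change in bond order that the two forming bonds have made at the transition state of the formyl member, 34%, and that at the transition state of the cyano member, 37%, are about the same. The transition state is early in both members. How evenly the two bonds change is a separate matter: the synchronicity at the transition state of the formyl member, 0.58, is smaller than that at the transition state of the cyano member, 0.76.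

Where does the step end? For the two products, the reaction energy in electronic energy between the separate, relaxed molecules of the two sides at ωB97M-V/def2-TZVP//B3LYP-D3(BJ)/def2-SVP in the gas phase for the formyl member, -30.3 kcal/mol, is higher than that for the cyano member, -32.1 kcal/mol.

Does the C2-C4 distance at the transition state go along with the barrier here?

In this pair the lower barrier in electronic energy above the separated molecules at ωB97M-V/def2-TZVP//B3LYP-D3(BJ)/def2-SVP in the gas phase goes with the longer C2-C4 distance at the transition state.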